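The case turns on a ring of six atoms, read off the labelled reactant `C[CH:7](C)[CH2:5][O:2][CH3:1]`: H1 sits on the methyl carbon C1, C1 is bonded to the ether oxygen O2, O2 to the methylene carbon C5, C5 to the tertiary carbon C7, and C7 carries H7. The ring is closed once H7 and H1 are joined. The whole reaction is `C[CH:7](C)[CH2:5][O:2][CH3:1]>>[O:2]=[CH2:1].C[C:7](C)=[CH2:5].[H][H]`, and it delivers three fragments: `C=O`, `C=C(C)C` and `[H][H]`.

The bookkeeping can be done from the drawn structures alone. H1-H7 forms. C7-H7 breaks, O2-C5 breaks, and C1-H1 breaks. C5-C7 rises to a double bond, and C1-O2 rises to a double bond. Six changes are thus spread over six atoms, and every atom of the ring takes part in two of them.

The drawing leaves several matters open. What is the shape of the path between the ether and the three fragments? Where in the course of the bond changes does the transition state lie? Do the two carbon-hydrogen bonds that give up H7 and H1 change jointly or one by one? And how high is the barrier?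

Two conventions are needed for what comes next. For the energies, what follows is electronic energy at B3LYP-D3(BJ)/def2-SVP in the gas phase wherever nothing else is named, with each barrier counted from the minimum at the reactant end of the path. For the bonds, the bond orders are of Wiberg's kind, in the IAO basis.

The place to start looking is the reactant end of the path, with attention to the gap between the two hydrogen atoms and to the carbon-oxygen bond across the ring. The calculation gives the following state of the molecule there: 3% into the stretch of the path in which the bonds change, the electronic energy at B3LYP-D3(BJ)/def2-SVP in the gas phase stands at 33.7 kcal/mol above the minimum at the reactant end of the path; H1-H7 is 1.51 Å long (bond order 0.03), C7-H7 is 1.10 Å long (0.89), O2-C5 is 1.71 Å long (0.86), C1-H1 is 1.10 Å long (0.92).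

On the shape of the path, the calculation finds that the path has a single stage. As for the location of the saddle point, the transition state comes at 59% of the stretch of the path in which the bonds change, and judged by how far the bond changes have come, the transition state is central. For the two carbon-hydrogen bonds the calculation does give a statement: along the path C7-H7 and C1-H1 change together. One comparison across the ring is also available, namely that O2-C5 is further along than H1-H7 at the transition state.

Beyond the saddle point the same four distances are worth reading again, this time with an eye on whether the hydrogen pair already has the look of a molecule of its own and on what still ties it to C7 and C1. According to the calculation, 75% into the stretch of the path in which the bonds change, the electronic energy at B3LYP-D3(BJ)/def2-SVP in the gas phase stands at 69.4 kcal/mol above the minimum at the reactant end of the path; H1-H7 is 0.80 Å long (bond order 0.76), C7-H7 is 1.67 Å long (0.15), O2-C5 is 2.22 Å long (0.13), C1-H1 is 1.78 Å long (0.13).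

The height of the climb remains. Along the path itself the calculation gives a barrier of 74.9 kcal/mol in electronic energy above the minimum at the reactant end of the path at B3LYP-D3(BJ)/def2-SVP in the gas phase. A single-point evaluation on the same geometries gives a barrier of 81.7 kcal/mol in electronic energy above the minimum at the reactant end of the path at ωB97M-V/def2-TZVP//B3LYP-D3(BJ)/def2-SVP in the gas phase.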